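Start with the bonds that have to be made and broken in `C/[N+:3]([O-:2])=[CH:5]/C#N.C/[CH:6]=[N:7]/C>>C[N:3]1[O:2][N:7](C)[C@@H:6](C)[C@@H:5]1C#N`: what happens at C5-C6 and at O2-N7? The step drawn here, read from left to right, is a 1,3-dipolar cycloaddition of a nitrone to an imine. This way round is one of two ways in which these two partners could add; calculation alone does not settle which way such partners take in an experiment.

Look at the nitrone. N3 carries a formal positive charge and a methyl group, O2 is bonded to it with a formal negative charge, and C5 is double-bonded to N3. What sits on C5? One hydrogen and the cyano group. Now the imine: C6 is double-bonded to N7, C6 has one hydrogen and a methyl group, and N7 has a methyl group. Back to those bonds, then. Two bonds form: C5-C6 joins the two carbon ends, and O2-N7 joins the oxygen of the nitrone to the nitrogen of the imine. C5-N3 drops to a single bond, and C6-N7 drops to a single bond. What do you get? A five-membered ring of N3, O2, N7, C6 and C5, with no formal charge on N3 or O2, and with C5 and C6 as stereocentres. The transition state is endo: the methyl group on C6 points to the side of N3.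

Each barrier stands above the separated molecules; barriers are told in electronic energy, at B3LYP-D3(BJ)/def2-SVP; the geometries are those optimised in the gas phase, and a solvent model enters by single-point energies on them. The barrier of this step is 25.2 kcal/mol in a conductor-like polarizable continuum model of acetonitrile, 24.9 kcal/mol in the SMD (solvation model based on density) continuum model of acetonitrile: a change of -0.3 kcal/mol. Across the 65 steps counted in this class, this change of model moves the barrier by -1.1 kcal/mol in the median; -1.7 kcal/mol to -0.6 kcal/mol covers eight of ten steps; this step is not one of the counted; it lies above that span; most steps with a note of their own were left out of such counts, and so was this one. For a further step that belongs to this class, take 1.1 kcal/mol off the value in the conductor-like model of acetonitrile, and the result estimates that step's barrier in the SMD model of acetonitrile; the margin on that is 0.6 kcal/mol, the span's greatest distance from the median; such a margin leaves each model's own error aside; with 0.6 kcal/mol of margin on 1.1 kcal/mol, eight cases of ten share the sign of the shift, while its size runs from -1.7 kcal/mol to -0.6 kcal/mol. With this step's own numbers the rule reads 25.2 kcal/mol less 1.1 kcal/mol, or 24.1 kcal/mol; computed in the SMD model of acetonitrile, the barrier is 24.9 kcal/mol; the two lie 0.8 kcal/mol apart, outside the margin; had nothing been taken off, only 0.3 kcal/mol would lie between the two: this step is served better without the rule.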